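What barrier and what transition state belong to the step `C1CC[S:6]C1.C[CH2:7][Cl:2]>>C[CH2:7][S+:6]1CCCC1.[Cl-:2]`?

On seeing the structures the forecaster thought that the lone pairs of the soft sulfur S6 would reach C7 from the side opposite Cl2. The step drawn here, read from left to right, is a bimolecular alkylation of a sulfide by an alkyl halide to a sulfonium salt. Partner A is `C1CC[S:6]C1`, which bears S6, and partner B is `C[CH2:7][Cl:2]`, which bears Cl2 and C7. Partner A is a saturated ring of five atoms, four of them carbon. Partner B is a chain of two carbons with chlorine at one end. In the drawn product the sulfur of that ring carries the ethyl group and a formal positive charge, and the chloride stands apart as an anion. Two neutral molecules on the left give two ions on the right. S6-C7 forms and C7-Cl2 breaks, and these are the only two bonds that change.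

The forecaster pictured C7 passing through a flattened arrangement between the incoming sulfur and the leaving chlorine. The forecaster judged the barrier from a soft sulfur nucleophile, a chloride leaving group and a primary carbon in a polar medium. The forecaster reasoned that the long normal sulfur-carbon single bond would leave S6-C7 longer at the transition state than C7-Cl2. The forecaster argued that charge would be created along the path and that the polar medium would stabilise the transition state. The forecaster expected the carbon-chlorine bond to be well stretched at that point and the sulfur-carbon bond to be still unformed. The forecaster concluded that the stretched leaving bond and the long forming bond would make the transition state central.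

The calculation now takes over, and what follows is electronic energy at ωB97M-V/def2-TZVP on geometries from B3LYP-D3(BJ)/ma-def2-SVP (with p functions on hydrogen) in a conductor-like polarizable continuum model of acetonitrile wherever nothing else is named, with each barrier counted from the separated molecules; the geometries were optimised in that medium too. Its first answer concerns the frontier orbitals of the separated molecules. The calculation places the HOMO of partner A at -6.2 eV at B3LYP-D3(BJ)/ma-def2-SVP (with p functions on hydrogen) beside the LUMO of partner B at 0.1 eV at B3LYP-D3(BJ)/ma-def2-SVP (with p functions on hydrogen). The other pairing sets the HOMO of partner B at -8.3 eV at B3LYP-D3(BJ)/ma-def2-SVP (with p functions on hydrogen) beside the LUMO of partner A at 0.3 eV at B3LYP-D3(BJ)/ma-def2-SVP (with p functions on hydrogen). Of these two pairings, the gap from the HOMO of partner A to the LUMO of partner B at B3LYP-D3(BJ)/ma-def2-SVP (with p functions on hydrogen), 6.3 eV, is smaller than the gap from the HOMO of partner B to the LUMO of partner A at B3LYP-D3(BJ)/ma-def2-SVP (with p functions on hydrogen), 8.6 eV.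

The balance of the step as drawn is a reaction energy of -1.7 kcal/mol in electronic energy between the separate, relaxed molecules of the two sides at ωB97M-V/def2-TZVP//B3LYP-D3(BJ)/ma-def2-SVP (with p functions on hydrogen) in a conductor-like polarizable continuum model of acetonitrile. The path runs in one stage. The height of that path is the next question. The calculation gives a barrier of 21.8 kcal/mol in electronic energy above the separated molecules at ωB97M-V/def2-TZVP//B3LYP-D3(BJ)/ma-def2-SVP (with p functions on hydrogen) in a conductor-like polarizable continuum model of acetonitrile. The blind forecast of 27.0 kcal/mol for the barrier in electronic energy above the separated molecules at ωB97M-V/def2-TZVP//B3LYP-D3(BJ)/ma-def2-SVP (with p functions on hydrogen) in a conductor-like polarizable continuum model of acetonitrile was 5.2 kcal/mol too high.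

The geometry comes next, one bond at a time. The finished cation carries S6-C7 at 1.84 Å at the product end of the path. The optimised saddle structure has S6-C7 at 2.53 Å at the transition state. The forecast of 2.45 Å for S6-C7 was 0.08 Å too short, which counts as a hit. Partner B starts with C7-Cl2 at 1.84 Å at the reactant end of the path. The same saddle structure has C7-Cl2 at 2.42 Å at the transition state. The forecast of 2.35 Å for C7-Cl2 was 0.07 Å too short, which counts as a hit.

What remains is the electronic side of that structure. By bond order is meant the Wiberg bond order in the IAO basis, by charge the IAO charge, at B3LYP-D3(BJ)/ma-def2-SVP (with p functions on hydrogen). In these terms the saddle structure shows S6-C7 with a bond order of 0.38 at the transition state and C7-Cl2 with a bond order of 0.41. Between the partners, partner A has given up 0.30 e of charge at the transition state, and partner B has taken up 0.30 e of charge at the transition state. How far has each bond come on its way? S6-C7 has covered 39% of the way to its product bond order at the transition state, and C7-Cl2 has covered 58% of the way to its product bond order. The two forming and breaking bonds have made 49% of their change in bond order on average. As for the position along the path, the blind forecast that the transition state would be central holds: the transition state is central.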